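`CC(C)C[C@:9](C(C)C)([C:3](=[O:4])[O-:7])[N+:2](=[O:6])[O-:5]`

I look at C9 first. Four groups sit on it: an isobutyl chain, an isopropyl group, the carboxylate carbon C3 and the nitro nitrogen N2. C3 holds O4 and O7, and O7 carries the negative charge. N2 holds O5 and O6, with a positive charge on N2 and a negative one on O5. A carboxylate and a nitro group share one carbon, and C9 bears no hydrogen. I write the step out in full: `CC(C)C[C@:9](C(C)C)([C:3](=[O:4])[O-:7])[N+:2](=[O:6])[O-:5]>>CC(C)C/[C:9](C(C)C)=[N+:2](/[O-:6])[O-:5].[C:3](=[O:4])=[O:7]`. The step drawn here, read from left to right, is a loss of carbon dioxide from a nitroacetate anion.

Now the bonds. One bond is drawn to break, and that is C3-C9. C3 leaves with both of its oxygens as carbon dioxide, and O7-C3 rises to a double bond. On the other side, C9-N2 rises to a double bond and N2-O6 drops to a single bond. The drawn product has a positive charge on N2 and negative charges on O5 and O6.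

I have one saddle point to place, and the questions line up. How high does it stand? Which kind of energy am I quoting? From which minimum am I counting? Where does the step end?

I commit to one convention: the level is ωB97M-V/def2-TZVP//B3LYP-D3(BJ)/ma-def2-SVP (with p functions on hydrogen) in a conductor-like polarizable continuum model of water, the energies are given in electronic energy and a barrier is counted from the reactant at its lowest located minimum, unless something else is named; the geometries were optimised in that medium too. Bare electronic energy comes first, and the climb comes out as a barrier of 16.8 kcal/mol at ωB97M-V/def2-TZVP//B3LYP-D3(BJ)/ma-def2-SVP (with p functions on hydrogen) in a conductor-like polarizable continuum model of water, in electronic energy, above the reactant at its lowest located minimum.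

Next is the zero-point term. Zero-point energy is the vibrational energy that a molecule keeps even in its lowest vibrational state. With that term the calculation has a barrier of 14.9 kcal/mol at ωB97M-V/def2-TZVP//B3LYP-D3(BJ)/ma-def2-SVP (with p functions on hydrogen) in a conductor-like polarizable continuum model of water, in electronic energy with zero-point energy, above the reactant at its lowest located minimum. I move on to enthalpy and write down a barrier of 15.2 kcal/mol at ωB97M-V/def2-TZVP//B3LYP-D3(BJ)/ma-def2-SVP (with p functions on hydrogen) in a conductor-like polarizable continuum model of water, in enthalpy, above the reactant at its lowest located minimum. Free energy is my next stop, and there I find a barrier of 14.4 kcal/mol at ωB97M-V/def2-TZVP//B3LYP-D3(BJ)/ma-def2-SVP (with p functions on hydrogen) in a conductor-like polarizable continuum model of water, in free energy (harmonic, 1 atm), above the reactant at its lowest located minimum. Then I swap the treatment of the low modes and reach a barrier of 14.5 kcal/mol at ωB97M-V/def2-TZVP//B3LYP-D3(BJ)/ma-def2-SVP (with p functions on hydrogen) in a conductor-like polarizable continuum model of water, in free energy (low modes after Grimme, 1 atm), above the reactant at its lowest located minimum.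

The standard state is the last switch. On the harmonic treatment I get a barrier of 14.4 kcal/mol at ωB97M-V/def2-TZVP//B3LYP-D3(BJ)/ma-def2-SVP (with p functions on hydrogen) in a conductor-like polarizable continuum model of water, in free energy (harmonic, 1 M), above the reactant at its lowest located minimum. On the Grimme treatment I get a barrier of 14.5 kcal/mol at ωB97M-V/def2-TZVP//B3LYP-D3(BJ)/ma-def2-SVP (with p functions on hydrogen) in a conductor-like polarizable continuum model of water, in free energy (low modes after Grimme, 1 M), above the reactant at its lowest located minimum. The functional of the geometries has its own account of the swap to free energy. At B3LYP-D3(BJ)/ma-def2-SVP (with p functions on hydrogen) in a conductor-like polarizable continuum model of water, free energy (harmonic, 1 atm) in place of electronic energy lowers the barrier, counted from the reactant at its lowest located minimum, by 2.4 kcal/mol.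

Now the starting point. So far I have counted from the reactant at its lowest located minimum. The path has a minimum of its own at its reactant end, and that is a second place to start. Counted from there, the step has a barrier of 14.5 kcal/mol at ωB97M-V/def2-TZVP//B3LYP-D3(BJ)/ma-def2-SVP (with p functions on hydrogen) in a conductor-like polarizable continuum model of water, in electronic energy, above the minimum at the reactant end of the path.

Where does the step lead? It leads to carbon dioxide and the product on C9 with its C9-N2 double bond. The path shows a 4.6 kcal/mol reaction energy at B3LYP-D3(BJ)/ma-def2-SVP (with p functions on hydrogen) in a conductor-like polarizable continuum model of water, in electronic energy, between the minima at the two ends of the path. The step has a 6.7 kcal/mol reaction energy at ωB97M-V/def2-TZVP//B3LYP-D3(BJ)/ma-def2-SVP (with p functions on hydrogen) in a conductor-like polarizable continuum model of water, in electronic energy, between the minima at the two ends of the path.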